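Student: In `C=COCC(=C)c1ccc(Cl)cc1`, which bonds have to change to reach the aldehyde, and how high does the path run on the way?

Start with what the drawing shows. With labels the ether is `Clc1ccc([C:8]([CH2:7][O:2][CH:1]=[CH2:6])=[CH2:9])cc1`. O2 stands in the middle. On one side it carries a vinyl group, C1 doubly bonded to the terminal methylene C6. On the other side it carries the methylene C7, which is joined to C8, and C8 is doubly bonded to the terminal methylene C9. C8 also bears the para-chlorophenyl ring, with the chlorine at the far end of that ring. The product is `Clc1ccc([C:8](=[CH2:7])[CH2:9][CH2:6][CH:1]=[O:2])cc1`. Comparing the two drawings, C6-C9 forms and O2-C7 breaks. C1-O2 rises to a double bond and C6-C1 drops to a single bond. C7-C8 rises to a double bond and C8-C9 drops to a single bond. At the transition state the reacting atoms form a ring of six atoms, and the path treated here is the one with the boat shape.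

What would one expect from the structures alone? The forecaster reasoned that this is a pericyclic shift, so both bond changes should pass through a single transition state with no intermediate. The forecaster thought that the carbon-oxygen bond is the weaker one, so its cleavage should run before the closing of the carbon-carbon bond. The forecaster argued that a strong carbonyl group replaces an enol ether, and that the bond reorganisation should nonetheless have come some way at the top, so it guessed a central transition state. For the height, the forecaster judged that the boat should cost more than the chair, and it expected the aryl group on C8 to add nothing of weight.

Now walk along the path. Two conventions are needed: unless something else is named, an energy here is an electronic energy at B3LYP-D3(BJ)/def2-SVP in the gas phase, and a barrier is counted from the minimum at the reactant end of the path, and bond orders are Wiberg bond orders in the IAO basis and charges are IAO charges. Look at the two bonds drawn as forming and breaking on the reactant side of the top: at 23% of the stretch of the path in which the bonds change the electronic energy at B3LYP-D3(BJ)/def2-SVP in the gas phase is 24.2 kcal/mol above the minimum at the reactant end of the path, with C6-C9 at 2.54 Å (bond order 0.12), O2-C7 at 1.71 Å (0.69).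

Where is the top itself? In the calculation the transition state comes at 42% of the stretch of the path in which the bonds change. The climb comes out as a 29.4 kcal/mol barrier in electronic energy above the minimum at the reactant end of the path at B3LYP-D3(BJ)/def2-SVP in the gas phase. On the same geometries the second level gives a 34.9 kcal/mol barrier in electronic energy above the minimum at the reactant end of the path at ωB97M-V/def2-TZVP//B3LYP-D3(BJ)/def2-SVP in the gas phase. On the height, the blind forecast of 33.0 kcal/mol for the barrier in electronic energy above the minimum at the reactant end of the path at B3LYP-D3(BJ)/def2-SVP in the gas phase was 3.6 kcal/mol too high. The blind forecast that the transition state would be central holds: judged by how far the bond changes have come, the transition state is central.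

Beyond the top, look at the same two bonds again on the product side: at 76% of the stretch of the path in which the bonds change the electronic energy at B3LYP-D3(BJ)/def2-SVP in the gas phase is 16.5 kcal/mol above the minimum at the reactant end of the path, with C6-C9 at 1.97 Å (bond order 0.75), O2-C7 at 2.25 Å (0.10).

Is there any resting place between the two ends? Concerning the form of the profile, the blind forecast that the path would run in one stage holds: the path runs in one stage. What remains is the sequence of the two bonds, and here the forecast that O2-C7 would change before C6-C9 along the path has the numbers leaning in its favour: they put O2-C7 ahead, though not by enough on every measure for a firm call.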